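What could the forecaster know, and what had to stay hidden? The forecaster saw only the drawn structures and the bonds that change; no energy, no length and no charge was in view. The step as drawn is `C=C/[CH:5]=[N+:6](/C)[CH2-:1].CS[C:7]#[CH:3]>>C=C[C@@H:5]1[N:6](C)[CH2:1][CH:3]=[C:7]1SC`. As drawn, from left to right, this step is a 1,3-dipolar cycloaddition of an azomethine ylide to an alkyne. Partner A is `C=C/[CH:5]=[N+:6](\[CH2-:1])C`, which bears C1, C5 and N6, and partner B is `[CH:3]#[C:7]SC`, which bears C3 and C7. The new bonds are C5-C7 and C1-C3. The product has a five-membered ring that holds N6. C5 bears the vinyl group and C7 bears the methylthio group, while C1 and C3 are bare ends.

What could be reasoned from that drawing alone? The forecaster reasoned that a strongly exothermic step should place the saddle point early, with both forming bonds still long. It reasoned that the ylide would be electron-rich and that the sulfur lone pair would make the alkyne electron-rich as well. The forecaster judged that this mismatch would weaken the frontier-orbital interaction. It expected the vinyl group on C5 and the methyl on nitrogen to raise the barrier a little further. The forecaster guessed a single figure for that barrier. It expected C1-C3 to be the shorter forming bond at the saddle point, joining the two bare ends. It reasoned that C5-C7 would stay longer, with the vinyl and methylthio groups on its two carbons. The forecaster guessed a figure for each length.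

Now the tests, and first a question of terms: what does a height refer to? Unless something else is named, an energy here is an electronic energy at ωB97M-V/def2-TZVP on geometries from B3LYP-D3(BJ)/def2-SVP in the gas phase and a barrier is counted from the separated molecules. Is there one saddle point between the two sides, or several? The optimised structure has a single imaginary frequency of 268i cm-1, and the path has a single stage.

How high does that saddle point stand? The calculation gives a barrier that comes to 3.8 kcal/mol above the complex of the two partners, in electronic energy at ωB97M-V/def2-TZVP//B3LYP-D3(BJ)/def2-SVP in the gas phase. The second figure to know is a barrier that comes to -1.9 kcal/mol above the separated molecules, in electronic energy at ωB97M-V/def2-TZVP//B3LYP-D3(BJ)/def2-SVP in the gas phase. The blind forecast of 13.0 kcal/mol for the barrier in electronic energy above the separated molecules at ωB97M-V/def2-TZVP//B3LYP-D3(BJ)/def2-SVP in the gas phase came out 14.9 kcal/mol too high. Counted from the separated molecules this barrier is negative: the two first bind to a complex 5.7 kcal/mol below them, and the saddle point still lies below where they started.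

What does the whole step deliver? The computed answer is a -84.7 kcal/mol reaction energy between the separate, relaxed molecules of the two sides, in electronic energy at ωB97M-V/def2-TZVP//B3LYP-D3(BJ)/def2-SVP in the gas phase. And what does reaching the saddle point cost each molecule? The first bill is 4.1 kcal/mol of electronic energy to distort partner A into its transition-state shape at B3LYP-D3(BJ)/def2-SVP in the gas phase. The second bill is 5.1 kcal/mol of electronic energy to distort partner B into its transition-state shape at B3LYP-D3(BJ)/def2-SVP in the gas phase. Set against these stands an electronic interaction energy of -13.6 kcal/mol between the two distorted partners at the transition state at B3LYP-D3(BJ)/def2-SVP in the gas phase.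

Where do the atoms actually stand at that point? The optimised structure has C5-C7 at 2.73 Å at the transition state. The forecast of 2.50 Å for C5-C7 came out 0.23 Å too short. The other forming bond appears as C1-C3 at 2.37 Å. The forecast of 2.20 Å for C1-C3 came out 0.17 Å too short. The path closes with C5-C7 at 1.52 Å at the product end of the path and C1-C3 at 1.50 Å.

How much bonding exists at those distances, and has any charge moved? Bond orders are Wiberg bond orders in the IAO basis and charges are IAO charges, at B3LYP-D3(BJ)/def2-SVP. On the charge, partner A has given up 0.15 e of charge at the transition state, and partner B has taken up 0.15 e of charge at the transition state. Which frontier pairing has the narrower gap? The gap from the HOMO of partner B to the LUMO of partner A at B3LYP-D3(BJ)/def2-SVP, 5.3 eV, is larger than the gap from the HOMO of partner A to the LUMO of partner B at B3LYP-D3(BJ)/def2-SVP, 4.1 eV. What remains of the bonds already present? The saddle point has C5-N6 with a bond order of 1.31 at the transition state, N6-C1 with a bond order of 1.33 and C7-C3 with a bond order of 2.54. The new bonds appear as C5-C7 with a bond order of 0.13 and C1-C3 with a bond order of 0.24. C5-C7 has covered 11% of the way to its product bond order, and C1-C3 has covered 21% of the way to its product bond order. On average the two forming bonds stand at 16% of their change in bond order. Where, then, does the saddle point lie along the path? The blind forecast that the transition state would be early holds: this is an early transition state.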